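`[CH2:4]=[N+:1]=[N-:9].C[C:2](C=O)=[CH2:5]>>C[C@@:2]1(C=O)[CH2:4][N:1]=[N:9][CH2:5]1`

`[CH2:4]=[N+:1]=[N-:9].C[C:2]([N+](=O)[O-])=[CH2:5]>>C[C@@:2]1([N+](=O)[O-])[CH2:4][N:1]=[N:9][CH2:5]1`

Each of the two reactions drawn here, read from left to right, is a 1,3-dipolar cycloaddition of a diazo compound to an alkene.

Same in the formyl member and the nitro member: diazomethane is one partner, a chain of C4, N1 and terminal N9. The other partner is an alkene with a methylene end, C5, and a substituted carbon, C2, which carries a methyl group. Two bonds form: C4-C2 and N9-C5. No bond breaks outright. C4-N1 drops to a single bond, and C2-C5 drops to a single bond.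

The one change is the second group on C2: a formyl group in the formyl member, a nitro group in the nitro member. C2 gains a bond, so this group sits directly on a reacting atom, and its own atoms stay outside the new bonds.

Each product is a five-membered ring of C2, C4, N1, N9 and C5, with a nitrogen-nitrogen double bond between N1 and N9. C2 is now a ring carbon that bears the methyl group and the formyl or nitro group.

Both members' barriers are counted from the separated molecules; every barrier below is an electronic energy in the gas phase; gaps of 1.0 kcal/mol or less are left uncalled; one set of geometries, from B3LYP-D3(BJ)/def2-SVP, serves both levels.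

At M06-2X/def2-TZVP one finds a barrier of 16.2 kcal/mol for the formyl member and of 13.8 kcal/mol for the nitro member; the nitro member's is the lower by 2.4 kcal/mol.

At ωB97M-V/def2-TZVP the calculation gives 15.2 kcal/mol for the formyl member and 13.1 kcal/mol for the nitro member: the nitro member has the lower one, by 2.1 kcal/mol.

The change from M06-2X/def2-TZVP to ωB97M-V/def2-TZVP moves the formyl member's barrier by -1.0 kcal/mol and the nitro member's by -0.7 kcal/mol; the gap between the two, counted as the nitro member's barrier less the formyl member's, changes from -2.4 kcal/mol to -2.1 kcal/mol, by 0.3 kcal/mol.

Among 131 counted pairs that 148 reactions of the class form, a single barrier moves by a median of 1.2 kcal/mol, the gap of a pair by a median of 0.3 kcal/mol, signs left aside; eight of ten gaps keep within 0.6 kcal/mol; where the gap is called at M06-2X/def2-TZVP, in 109 pairs, the order holds at ωB97M-V/def2-TZVP in 108, turns in none and is too close to call in 1; this pair is one of those counted.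

If a further pair of this class is in question, the gap at ωB97M-V/def2-TZVP is usually found within 0.6 kcal/mol of the gap at M06-2X/def2-TZVP; a barrier by itself moves by 1.2 kcal/mol in the median, at least twice as far as a gap (0.3 kcal/mol); these numbers are on the change of level alone, not on how true either level is.

For this pair the gap's move is 0.3 kcal/mol: within the 0.6 kcal/mol of eight in ten; and the order stands: the lower barrier is the nitro member's at M06-2X/def2-TZVP and at ωB97M-V/def2-TZVP.

How often such an estimate holds was counted on some computed cases of the class; for further cases it may hold less often.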